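`[H]/N=[C:4](/C)[CH:9](N)[CH:2](O)[OH:7]`

I start with the bonds. C4-O7 forms. C9-C4 breaks. C2-O7 breaks. That is the whole ledger of made and broken bonds, and I write the step out as `[H]/N=[C:4](/C)[CH:9](N)[CH:2](O)[OH:7]>>N/[CH:9]=[CH:2]/O.[H]/N=[C:4](/C)[OH:7]` to keep the labels in view.

Now I read the starting material, `[H]/N=[C:4](/C)[CH:9](N)[CH:2](O)[OH:7]`. C4 is the imine carbon and carries a methyl group. C9 is its neighbour and carries the amino group. C2 comes next along the chain and carries two hydroxyl groups, one of them O7. I trace C4, C9, C2, O7 as a chain of four atoms. When O7 reaches C4, the chain closes on itself. At the saddle point the reacting atoms form a ring of four atoms.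

What comes out? O7 leaves C2 with its hydrogen still attached and ends up on C4, giving `[H]/N=C(/C)O`. C9 and C2 stay joined, and C2-C9 rises to a double bond in `N/C=C/O`. One molecule becomes two.

I commit to that picture and move to the energy. I need a convention for it: the level is B3LYP-D3(BJ)/def2-SVP in the gas phase and the energies are given in electronic energy, unless something else is named; a barrier is counted from the minimum at the reactant end of the path. This is also the level at which the saddle point and the minima on both sides were optimised. Every other level is a single point on those geometries.

My questions are these. How high is the barrier at the geometry's own level? What does each of the other levels make of it? How far does the number shift from level to level?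

Barriers come before anything else, so I take the levels by name, one after another: with the saddle point and the minima on both sides kept as optimised at B3LYP-D3(BJ)/def2-SVP, the barrier in electronic energy above the minimum at the reactant end of the path in the gas phase comes to 71.7 kcal/mol at B3LYP-D3(BJ)/def2-SVP, 71.7 kcal/mol at B3LYP/def2-SVP and 76.8 kcal/mol at M06-2X/def2-TZVP.

The reaction energies get their own look. At the geometry's own level, the calculation finds a reaction energy of 13.0 kcal/mol in electronic energy between the minima at the two ends of the path at B3LYP-D3(BJ)/def2-SVP in the gas phase. With the dispersion term left off, I have a reaction energy of 10.3 kcal/mol in electronic energy between the minima at the two ends of the path at B3LYP/def2-SVP//B3LYP-D3(BJ)/def2-SVP in the gas phase. The third level yields a reaction energy of 15.6 kcal/mol in electronic energy between the minima at the two ends of the path at M06-2X/def2-TZVP//B3LYP-D3(BJ)/def2-SVP in the gas phase.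

Now the shifts, in the same order. For the dispersion term, at B3LYP-D3(BJ)/def2-SVP, in electronic energy, the D3(BJ) dispersion term moves the barrier, counted from the minimum at the reactant end of the path, by 0.0 kcal/mol, which counts as about the same. For the third level, in electronic energy in the gas phase, the change from B3LYP-D3(BJ)/def2-SVP to M06-2X/def2-TZVP//B3LYP-D3(BJ)/def2-SVP raises the barrier, counted from the minimum at the reactant end of the path, by 5.1 kcal/mol.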